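Two bonds have to form in `O=C(C(F)(F)F)[C:3]#[N+:9][S-:2].C1C[C:7](=[O:1])C1>>O=C(C(F)(F)F)[C:3]1=[N:9][S:2][O:1][C:7]12CCC2`: C3-C7 and S2-O1. Nothing is drawn as breaking, yet C7-O1 drops to a single bond, and C3-N9 goes from the triple bond of the left side to the double bond of the right side. As drawn, from left to right, this step is a 1,3-dipolar cycloaddition of a nitrile sulfide to a carbonyl group. This way round is one of two ways in which these two partners could add; calculation alone does not settle which way such partners take in an experiment.

Partner A is `O=C([C:3]#[N+:9][S-:2])C(F)(F)F`, which bears S2, C3 and N9, and partner B is `[O:1]=[C:7]1CCC1`, which bears O1 and C7. In partner A, N9 links C3 to S2, with a formal positive charge on N9 and a formal negative charge on S2, and C3 carries a carbonyl group with a trifluoromethyl group on it. Partner B is a ketone in a four-membered ring, with C7 as its carbonyl carbon and O1 as its oxygen. On the right, C3, N9, S2, O1 and C7 stand in one new ring, and C7 is shared with the ring of partner B.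

How far apart are the reacting ends at the saddle point? The optimised structure, with a single imaginary frequency of 410i cm-1, has lengths of 1.97 Å for C3-C7 and 2.51 Å for S2-O1 at the transition state. The finished ring has a C3-C7 distance of 1.53 Å at the product end of the path and an S2-O1 distance of 1.70 Å.

Which of the two new bonds has come further? The charges are IAO charges and the bond orders are of Wiberg's kind, in the IAO basis, at B3LYP-D3(BJ)/def2-SVP. The calculation finds C3-C7 with a bond order of 0.42 at the transition state and S2-O1 with a bond order of 0.23. At the transition state, C3-C7 is further along than S2-O1: C3-C7 has covered 43% of the way to its product bond order at the transition state, and S2-O1 has covered 27% of the way to its product bond order.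

And the two drawn multiple bonds? The same structure has C3-N9 with a bond order of 1.93 and C7-O1 with a bond order of 1.56.

Where on the way from reactants to product does this structure lie? The two forming bonds have made 35% of their change in bond order on average, and the transition state is early. As for the course of the path, the path runs in one stage.

Now the energies. What follows is free energy (low modes after Grimme, 1 atm) at ωB97M-V/def2-TZVP on geometries from B3LYP-D3(BJ)/def2-SVP in the gas phase, with each barrier counted from the separated molecules, wherever nothing else is named. Which pairing of frontier orbitals lies closer? The gap from the HOMO of partner B to the LUMO of partner A at B3LYP-D3(BJ)/def2-SVP, 3.1 eV, is smaller than the gap from the HOMO of partner A to the LUMO of partner B at B3LYP-D3(BJ)/def2-SVP, 6.4 eV.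

What does it cost to bend each partner into shape? The electronic distortion energy of partner A at B3LYP-D3(BJ)/def2-SVP in the gas phase, 19.4 kcal/mol, is larger than that of partner B, 13.2 kcal/mol. Set against that cost is an electronic interaction energy of -19.0 kcal/mol between the two distorted partners at the transition state at B3LYP-D3(BJ)/def2-SVP in the gas phase.

How high is the barrier? The calculation gives a barrier that comes to 33.3 kcal/mol above the separated molecules, in free energy (low modes after Grimme, 1 atm) at ωB97M-V/def2-TZVP//B3LYP-D3(BJ)/def2-SVP in the gas phase.

And where does the step end? It ends at a reaction energy of -14.5 kcal/mol between the separate, relaxed molecules of the two sides, in free energy (low modes after Grimme, 1 atm) at ωB97M-V/def2-TZVP//B3LYP-D3(BJ)/def2-SVP in the gas phase.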